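`C1COC([C:7](C2OCCO2)=[CH:4][CH2:1][N:8]=[N+:6]=[N-:3])O1>>C1COC([C:7](C2OCCO2)([N:3]=[N+:6]=[N-:8])[CH:4]=[CH2:1])O1`

`N#C[C:7](C#N)=[CH:4][CH2:1][N:8]=[N+:6]=[N-:3]>>N#C[C:7](C#N)([CH:4]=[CH2:1])[N:3]=[N+:6]=[N-:8]`

The two reactions drawn here belong to one class: read from left to right, each is a [3,3]-sigmatropic shift of an allylic azide (Winstein rearrangement).

Both reactions share one reacting framework: three carbons in a chain, C1, C4 and C7, and the three nitrogens of an azide unit, N8, N6 and N3. In each reactant, C1 is a methylene carbon that holds the azide through N8, C4 carries one hydrogen, and a double bond joins C4 to C7. N6 is the central nitrogen of the azide and N3 its terminal one. In the same step of the 1,3-dioxolan-2-yl member and of the cyano member, N3-C7 forms, N8-C1 breaks, C1-C4 rises to a double bond and C4-C7 drops to a single bond. The one group that is changed stands directly on C7, an atom that gains a bond, and C7 carries two copies of it. Each group of the 1,3-dioxolan-2-yl member is a saturated five-membered ring of three carbons and two oxygens, attached through the carbon between the two oxygens. Each group of the cyano member is a carbon triple-bonded to a nitrogen. In both products, C7 bears four substituents: the azide through N3, a vinyl group made up of C4 and the methylene end C1, and the two copies of the group. N8 is now the terminal nitrogen of the azide.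

Which barrier is the lower is said only for gaps over 1.0 kcal/mol; the zero of both barriers is the reactant at its lowest located minimum; all barriers here are electronic energies in the gas phase; both levels are asked on one set of geometries, optimised at B3LYP-D3(BJ)/def2-SVP.

The 1,3-dioxolan-2-yl member's barrier stands at 24.6 kcal/mol and the cyano member's at 32.3 kcal/mol at B3LYP-D3(BJ)/def2-SVP, a gap of 7.7 kcal/mol with the 1,3-dioxolan-2-yl member as the lower.

At B3LYP-D3(BJ)/def2-TZVP the barrier is 23.2 kcal/mol for the 1,3-dioxolan-2-yl member and 30.7 kcal/mol for the cyano member: the two lie 7.5 kcal/mol apart, and the 1,3-dioxolan-2-yl member has the lower barrier.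

Going from B3LYP-D3(BJ)/def2-SVP to B3LYP-D3(BJ)/def2-TZVP, the barrier of the 1,3-dioxolan-2-yl member moves by -1.4 kcal/mol, that of the cyano member by -1.6 kcal/mol: the gap (the cyano member's barrier less the 1,3-dioxolan-2-yl member's) goes from +7.7 kcal/mol to +7.5 kcal/mol and so moves by 0.2 kcal/mol.

Taking the counted pairs of the class together, 106 pairs of 82 reactions, a single barrier moves by a median of 2.3 kcal/mol, the gap of a pair by a median of 0.4 kcal/mol, signs left aside; eight of ten gaps keep within 0.9 kcal/mol; 92 of the pairs have a gap that is called at B3LYP-D3(BJ)/def2-SVP: at B3LYP-D3(BJ)/def2-TZVP the order is kept in 86 of these, turned round in none and too close to call in 6; the count holds this pair too.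

Should a further pair of this class come up, the estimate of the gap at B3LYP-D3(BJ)/def2-TZVP is the gap at B3LYP-D3(BJ)/def2-SVP, to within 0.9 kcal/mol in eight cases of ten; against a gap's 0.4 kcal/mol, a barrier's own median move is 2.3 kcal/mol: twice as much or more; these numbers leave aside how near either level comes to the truth.

For this pair the gap's move is 0.2 kcal/mol: within the 0.9 kcal/mol of eight in ten; and the order stands: the lower barrier is the 1,3-dioxolan-2-yl member's at B3LYP-D3(BJ)/def2-SVP and at B3LYP-D3(BJ)/def2-TZVP.

How often such an estimate holds was counted on some computed cases of the class; for further cases it may hold less often.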